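`[CH2:1]1[O:8][CH2:7]1.C[C:9](C(=O)O)=[CH2:2]`

Oxygen O8 sits next to both C1 and C7 in the three-membered ring of `[CH2:1]1[O:8][CH2:7]1`, and H1 is one of the hydrogens on C1. In the acid `C[C:9](C(=O)O)=[CH2:2]`, C9 carries a methyl group and the carboxylic acid group, and a double bond joins it to the terminal methylene carbon C2. The drawn product `C[C:9](C(=O)O)([O:8][CH:1]=[CH2:7])[CH3:2]` holds O8 between C9 and C1, with C1 double-bonded to C7 as a vinyl ether, while C2 has become a second methyl group on C9. Two bonds form, H1-C2 and O8-C9. Two break, C1-H1 and C7-O8. C7-C1 rises to a double bond, and C9-C2 drops to a single bond. These changes run around one ring of six atoms at the transition state: H1, C1, C7, O8, C9 and C2.

The forecaster pictured the step as a cyclic group transfer of the ene kind. It reasoned that the electrons could move around the ring in one cycle, so a concerted passage should be possible. It thought that both bonds to be broken would lack any help from conjugation. The forecaster expected relief to come only from opening the three-membered ring and from the carboxylic acid group on C9. The quaternary centre forming at C9 should count against the step, and so should the reach of H1 from a three-membered ring toward an outside carbon. The barrier would then resemble that of an uncatalysed thermal ene-type transfer between unactivated partners, reduced somewhat by the opening of the ring. The forecaster reasoned that the two bond breakings would be out of step. It argued that C7-O8 would be the weak bond, with its rupture driven by the growing O8-C9 bond. Oxygen migration should therefore lead, and the transfer of H1 from C1 to C2 should complete the cycle. The forecaster pictured a single transition state on a path with a first phase of ring opening and a later phase of hydrogen motion, which would make two stages. The forecaster judged that the transition state would stand central between reactant complex and product.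

For the path itself, the level is B3LYP-D3(BJ)/def2-SVP in the gas phase and the energies are given in electronic energy, unless something else is named; a barrier is counted from the complex of the two partners. The bond orders are of Wiberg's kind, in the IAO basis. The four bonds that form or break are the ones to watch, with attention to their lengths and bond orders. 24% into the stretch of the path in which the bonds change, the electronic energy at B3LYP-D3(BJ)/def2-SVP in the gas phase stands at 45.1 kcal/mol above the complex of the two partners; H1-C2 is 1.89 Å long (bond order 0.06), O8-C9 is 2.22 Å long (0.10), C1-H1 is 1.12 Å long (0.86), C7-O8 is 1.88 Å long (0.77).

The next question concerns the top of the climb. How high does the saddle point stand? The climb to the saddle point comes out as a 59.4 kcal/mol barrier in electronic energy above the complex of the two partners at B3LYP-D3(BJ)/def2-SVP in the gas phase. Beside it stands a 70.0 kcal/mol barrier in electronic energy above the complex of the two partners at ωB97M-V/def2-TZVP//B3LYP-D3(BJ)/def2-SVP in the gas phase. The blind forecast of 48.0 kcal/mol for the barrier in electronic energy above the complex of the two partners at B3LYP-D3(BJ)/def2-SVP in the gas phase lies 11.4 kcal/mol under the calculated value.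

Where on the stretch of changing bonds does this saddle point lie? The transition state lies at 50% of the stretch of the path in which the bonds change. The blind forecast that the transition state would be central does not hold: judged by how far the bond changes have come, the transition state is early. The comparison at the saddle point goes pair by pair. C7-O8 is further along than O8-C9 at the transition state, and at the transition state, C7-O8 is further along than C1-H1. At the transition state, C1-H1 and H1-C2 are about equally far along.

Do the bonds change together or one after the other? The midpoints of the four changes give the answer. C7-O8 is half changed at 44% of the stretch of the path in which the bonds change, and O8-C9 is half changed at 56% of that stretch. For the two bonds at H1, C1-H1 is half changed at 57% of that stretch, and H1-C2 is half changed at 58% of that stretch. As for the sequence, the blind forecast that C7-O8 would change before H1-C2 along the path has the numbers leaning in its favour: they put C7-O8 ahead, though not by enough on every measure for a firm call. On the overall shape of the path, the forecast that the path would run in two stages does not hold: the path has a single stage.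

The last point to inspect shows the same four bonds. 99% into the stretch of the path in which the bonds change, the electronic energy at B3LYP-D3(BJ)/def2-SVP in the gas phase stands at 4.4 kcal/mol below the complex of the two partners; H1-C2 is 1.09 Å long (bond order 0.91), O8-C9 is 1.66 Å long (0.77), C1-H1 is 2.03 Å long (0.03), C7-O8 is 2.27 Å long (0.09). Even so, the point at 99% of that stretch is not the path's end: its energy stands 21.7 kcal/mol above the minimum at the product end of the path. The step has a -26.1 kcal/mol reaction energy in electronic energy between the minima at the two ends of the path at B3LYP-D3(BJ)/def2-SVP in the gas phase.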